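`C/[CH:3]=[S+:7]/[O-:9].CC(C)(C)[C:5]#[CH:4]>>CC(C)(C)[C:5]1=[CH:4][O:9][S:7][C@@H:3]1C`

`N#CC/[CH:3]=[S+:7]/[O-:9].CC(C)(C)[C:5]#[CH:4]>>CC(C)(C)[C:5]1=[CH:4][O:9][S:7][C@@H:3]1CC#N`

Each of the two reactions drawn here, read from left to right, is a 1,3-dipolar cycloaddition of a sulfine (a thiocarbonyl oxide) to an alkyne.

Same in both: the alkyne partner, a terminal alkyne with a tert-butyl group on C5 and its hydrogen on C4, and the sulfine core, where C3 is doubly bonded to S7 and O9 sits on S7, with the positive charge drawn on S7 and the negative charge on O9. The top reaction is the methyl member, the bottom one the cyanomethyl member. In both, two bonds form: C3-C5 and O9-C4. The carbon end of the sulfine joins the alkyne carbon bearing the tert-butyl group, and its oxygen end joins the alkyne carbon bearing the hydrogen. Nothing is drawn as breaking outright: C3-S7 drops to a single bond, and C5-C4 goes from triple to double. The one change sits on C3: a methyl group in the methyl member, a methylene carrying a cyano group in the cyanomethyl member. That group is attached directly to an atom that gains a bond. Each product is a neutral five-membered ring running C3, S7, O9, C4, C5, and C3 is now a stereocentre holding a hydrogen and the varied group.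

One set of geometries, from B3LYP-D3(BJ)/def2-SVP, serves both levels; all barriers here are electronic energies in the gas phase; which barrier is the lower is said only for gaps over 1.0 kcal/mol; either member's barrier starts from the separated molecules.

The methyl member comes to a barrier of 26.3 kcal/mol at M06-2X/def2-TZVP, the cyanomethyl member to one of 25.1 kcal/mol: the two lie 1.2 kcal/mol apart, and the cyanomethyl member has the lower barrier.

At ωB97M-V/def2-TZVP one finds a barrier of 25.9 kcal/mol for the methyl member and of 24.6 kcal/mol for the cyanomethyl member; the gap is 1.3 kcal/mol, and the lower barrier is the cyanomethyl member's.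

Between M06-2X/def2-TZVP and ωB97M-V/def2-TZVP the two barriers move by -0.4 kcal/mol (the methyl member) and -0.5 kcal/mol (the cyanomethyl member); taken as the cyanomethyl member's barrier less the methyl member's, the gap is -1.2 kcal/mol at M06-2X/def2-TZVP and -1.3 kcal/mol at ωB97M-V/def2-TZVP, a move of 0.1 kcal/mol.

Over 566 counted pairs, made of 461 reactions of this class, a single barrier moves by a median of 0.6 kcal/mol, the gap of a pair by a median of 0.2 kcal/mol, signs left aside; eight of ten gaps stay within 0.5 kcal/mol; counted over the 259 pairs whose gap is called at M06-2X/def2-TZVP: the same order at ωB97M-V/def2-TZVP in 251, the other order in none, too close to call in 8; this pair is among those counted.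

For a further pair of this class, what the gap is at M06-2X/def2-TZVP serves as the estimate at ωB97M-V/def2-TZVP, and eight of ten stay within 0.5 kcal/mol of that; against a gap's 0.2 kcal/mol, a barrier's own median move is 0.6 kcal/mol: twice as much or more; the 0.5 kcal/mol comes from the spread of the gaps' moves and says nothing of the error of either level.

With 0.1 kcal/mol, the move of this pair's gap lies within the allowance of 0.5 kcal/mol; the order of the two holds, with the cyanomethyl member the lower at M06-2X/def2-TZVP as at ωB97M-V/def2-TZVP.

How often such an estimate holds was counted on some computed cases of the class; for further cases it may hold less often.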